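`C[CH:5]=[C:9]=O.CCC(C)=[C:8]=[O:6]`

A methyl group and a hydrogen sit on C5 of `C[CH:5]=[C:9]=O`, and C5 is doubly bonded to C9, the central carbon of this ketene, which also carries an oxygen. In the partner ketene, `CCC(C)=[C:8]=[O:6]`, the central carbon C8 is doubly bonded to O6 on one side. On the other side it is doubly bonded to an unlabelled carbon that bears an ethyl group and a methyl group. The reaction as drawn is `C[CH:5]=[C:9]=O.CCC(C)=[C:8]=[O:6]>>CC/C(C)=[C:8]1\[C@H:5](C)[C:9](=O)[O:6]1`. The step drawn here, read from left to right, is a [2+2] cycloaddition of two ketenes to a 4-alkylidene beta-lactone (the diketene type).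

Which new bonds join the two molecules? C5-C8 forms, between the carbon that bears the methyl group and hydrogen in one ketene and the central carbon of the other. C9-O6 forms as well, between the central carbon of the methyl-bearing ketene and the oxygen of its partner.

What becomes of the double bonds at these atoms? C5-C9 drops to a single bond. C8-O6 drops to a single bond. The oxygen on C9 stays doubly bonded to that carbon, and C8 stays doubly bonded to the carbon with the ethyl and methyl groups.

What is new in the product? It holds a four-membered ring. The ring atoms are C5, C9, O6 and C8. C5 now bears its hydrogen and methyl group as a stereocentre, C9 is the carbonyl carbon of the ring, and C8 carries the exocyclic double bond.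

On geometries from B3LYP-D3(BJ)/def2-SVP throughout: electronic energies in the gas phase, with barriers from the separated molecules. From B3LYP/def2-SVP to B3LYP-D3(BJ)/def2-SVP this step's barrier goes from 23.6 kcal/mol to 17.4 kcal/mol: by -6.2 kcal/mol. That move has a median of -6.1 kcal/mol in its class (266 steps computed alike) and runs from -7.6 kcal/mol to -4.8 kcal/mol in eight of ten: this step lies inside that span. Add the class's median to a barrier at B3LYP/def2-SVP: in eight of ten or more of these steps the sum lay within 1.5 kcal/mol of the barrier at B3LYP-D3(BJ)/def2-SVP; on a next step of the class allow for as much. Held against this step: the sum, 17.5 kcal/mol, lies 0.1 kcal/mol from the barrier at B3LYP-D3(BJ)/def2-SVP, 17.4 kcal/mol: inside the allowance.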